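Two groups frame the step `c1ccc([N+:8](=[CH2:1])[O-:3])cc1.Fc1c(F)c(F)c([C:2]#[CH:7])c(F)c1F>>Fc1c(F)c(F)c([C:2]2=[CH:7][CH2:1][N:8](c3ccccc3)[O:3]2)c(F)c1F`: a phenyl group on N8, the nitrogen that links C1 and O3, and a pentafluorophenyl group on C2, the alkyne carbon joined to C7. C1 is a methylene end with two hydrogens, and C7 bears one hydrogen. Partner A is `[CH2:1]=[N+:8]([O-:3])c1ccccc1`, which bears C1, O3 and N8, and partner B is `[CH:7]#[C:2]c1c(F)c(F)c(F)c(F)c1F`, which bears C2 and C7. As drawn, from left to right, this step is a 1,3-dipolar cycloaddition of a nitrone to an alkyne. Two bonds form, C1-C7 and O3-C2, while C1-N8 drops to a single bond and C7-C2 drops to a double bond. The five-membered ring of the product holds C2, C7, C1, N8 and O3, with the pentafluorophenyl group on C2 and the phenyl group on N8.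

From these structures the forecaster reasoned that the pentafluorophenyl group would lower the vacant orbital of partner B, and that the filled orbital of partner A would donate into it. It expected C1 and C7 to carry the larger orbital coefficients (mistakenly for C1, since a nitrone's highest filled orbital is larger on the oxygen), so it reasoned that C1-C7 should run further along and O3-C2 should trail at the aryl-bearing carbon. The forecaster judged that this substitution should lower the barrier somewhat. It expected the loss of alkyne linearity and the fluorinated ring to raise the barrier. It guessed one value for the barrier and one length for each forming bond.

What does the transition state look like? The optimised structure has C1-C7 at 2.11 Å and O3-C2 at 2.38 Å at the transition state. The forecast of 2.15 Å for C1-C7 is 0.04 Å longer than the calculated value and counts as a hit. The forecast of 2.35 Å for O3-C2 is 0.03 Å shorter than the calculated value and counts as a hit. For scale, the path ends with C1-C7 at 1.50 Å at the product end of the path and O3-C2 at 1.37 Å.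

How far has each new bond come? Charges are IAO charges and bond orders are Wiberg bond orders in the IAO basis, at B3LYP-D3(BJ)/def2-SVP. In the calculation, C1-C7 stands at 37% of its change in bond order at the transition state, while O3-C2 stands at 18% of its change in bond order. These figures rest on C1-C7 with a bond order of 0.38 and O3-C2 with a bond order of 0.19. Within the ring under construction, the structure has C1-N8 with a bond order of 1.35, C7-C2 with a bond order of 2.48 and N8-O3 with a bond order of 1.27. Regarding the two forming bonds, the blind forecast that C1-C7 would be further along than O3-C2 at the transition state holds: C1-C7 is further along than O3-C2 at the transition state. Along the path C1-C7 changes before O3-C2, and along the path the bonds change in one stage. The saddle point has a single imaginary frequency of 365i cm-1, and C1-C7 makes up 82% of the stretching of the two forming bonds in the imaginary mode. The two forming bonds have made 28% of their change in bond order on average at the transition state, and the saddle point is early.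

Which partner gives up electrons on the way to this point? Partner A has given up 0.05 e of charge at the transition state, and partner B has taken up 0.05 e of charge at the transition state. Among the frontier orbitals, the gap from the HOMO of partner B to the LUMO of partner A at B3LYP-D3(BJ)/def2-SVP, 5.6 eV, is larger than the gap from the HOMO of partner A to the LUMO of partner B at B3LYP-D3(BJ)/def2-SVP, 4.3 eV.

How high is the climb to this structure, and where does the step end? The setting, unless another is named: electronic energy, ωB97M-V/def2-TZVP//B3LYP-D3(BJ)/def2-SVP, the gas phase, with a barrier measured from the separated molecules. The calculation gives a barrier of 7.8 kcal/mol above the separated molecules, in electronic energy at ωB97M-V/def2-TZVP//B3LYP-D3(BJ)/def2-SVP in the gas phase. The blind forecast of 12.0 kcal/mol for the barrier in electronic energy above the separated molecules at ωB97M-V/def2-TZVP//B3LYP-D3(BJ)/def2-SVP in the gas phase lies 4.2 kcal/mol over the calculated value. Beyond the saddle point the path reaches the product, with a reaction energy of -53.4 kcal/mol between the separate, relaxed molecules of the two sides, in electronic energy at ωB97M-V/def2-TZVP//B3LYP-D3(BJ)/def2-SVP in the gas phase.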